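`O=[S@:6](c1ccc(C(F)(F)F)cc1)[O:5][CH2:3][CH:2]=[CH2:9]`

C9-S6 to make, C3-O5 to break: that is the job in `O=[S@:6](c1ccc(C(F)(F)F)cc1)[O:5][CH2:3][CH:2]=[CH2:9]>>O=[S@@:6](c1ccc(C(F)(F)F)cc1)([CH2:9][CH:2]=[CH2:3])=[O:5]`. The step drawn here, read from left to right, is a [2,3] rearrangement of an allyl sulfinate to an allyl sulfone.

On the left stands `[CH2:9]=[CH:2][CH2:3][O:5][S@:6](=O)c1ccc(C(F)(F)F)cc1`. Its sulfur, S6, carries a doubly bonded oxygen, a benzene ring with a trifluoromethyl group in the para position, and the singly bonded oxygen O5. From O5 the chain runs to the methylene carbon C3, then to C2, which bears one hydrogen, and ends in the terminal methylene carbon C9, joined to C2 by a double bond. S6 is drawn with a defined configuration and three groups around it.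

On the right stands `[CH2:3]=[CH:2][CH2:9][S:6](=O)(=[O:5])c1ccc(C(F)(F)F)cc1`. Here S6 holds C9 directly, and O5 has no carbon partner. O5-S6 rises to a double bond, which gives the sulfur two doubly bonded oxygens, drawn alike, and four groups in all. In the allyl chain, C9-C2 drops to a single bond and C2-C3 rises to a double bond. C3 is now the terminal methylene carbon, and C9 is the methylene carbon on sulfur. The allyl group of the reactant is tied to sulfur through oxygen at C3, while that of the product is tied to sulfur through carbon at C9, the other end of the chain.

The energies are electronic, in the gas phase; a reaction energy is the difference between the reactant and the product, each at its lowest located minimum; the geometries come from B3LYP-D3(BJ)/def2-SVP and stay the same at both levels. The reaction energy of this step is 2.6 kcal/mol at B3LYP-D3(BJ)/def2-SVP, -11.4 kcal/mol at B3LYP-D3(BJ)/def2-TZVP, a shift of -14.0 kcal/mol; the reaction energy's sign turns between the two levels. Within the class, over 97 counted steps, the shift has its median at -14.5 kcal/mol; -15.4 kcal/mol to -13.2 kcal/mol holds eight of ten; this step is among those counted and lies inside that span. For a further step in this class, its reaction energy at B3LYP-D3(BJ)/def2-SVP less 14.5 kcal/mol stands for the one at B3LYP-D3(BJ)/def2-TZVP, usually to within 1.3 kcal/mol, that span's farthest reach from its median; the margin is on the shift between the two levels alone, not on how accurate either level is. On this step: 2.6 kcal/mol less 14.5 kcal/mol gives -11.9 kcal/mol, where B3LYP-D3(BJ)/def2-TZVP gives -11.4 kcal/mol, a gap of 0.5 kcal/mol, inside the margin.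

How often such an estimate holds was counted on some computed cases of the class; for further cases it may hold less often.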